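`C[CH:7]=[C:5]=O.N[C:2](O)=[O:1]`

A methyl group and a hydrogen atom sit on C7, and an amino group and a hydroxy group sit on C2, in the step `C[CH:7]=[C:5]=O.N[C:2](O)=[O:1]>>C[CH:7]1[C:5](=O)[O:1][C:2]1(N)O`. A carbon-carbon bond forms, a carbon-oxygen bond forms, a carbon-carbon double bond becomes a single bond and a carbon-oxygen double bond becomes a single bond: this pattern the step shares with the other members of its class, steps that start from two molecules, all from a public data set, all recomputed alike. The sorting looks at the changing bonds and at which of them share an atom, at nothing beyond in the molecules; the members hold up to 10 non-hydrogen atoms. The left-hand molecule is methylketene: C7 is double-bonded to C5, and C5 carries, besides C7, only a doubly bonded terminal oxygen atom. The right-hand molecule is carbamic acid: C2 is its carbonyl carbon, double-bonded to O1 and singly bonded to the nitrogen of the amino group and to the oxygen of the hydroxy group, and O1 carries nothing beyond C2. The new C7-C2 bond joins the methyl-bearing end of the ketene to the carbonyl carbon of the acid. The new C5-O1 bond joins the central carbon of the ketene to the carbonyl oxygen of the acid. C7-C5 drops to a single bond, and C2-O1 drops to a single bond. At the saddle point the reacting atoms C7, C5, O1 and C2 form a ring of four atoms. The product holds a new four-membered lactone ring, in which C2 bears the amino and hydroxy groups, C7 the methyl group and a hydrogen atom, and C5 a carbonyl oxygen outside the ring. The geometries come from B3LYP-D3(BJ)/def2-SVP; the barriers, electronic energies in the gas phase, count from the separated molecules. +4.1 kcal/mol: by so much this step's barrier moves from B3LYP-D3(BJ)/def2-SVP, 31.1 kcal/mol, to ωB97M-V/def2-TZVP, 35.2 kcal/mol. For that change the class's median is +1.0 kcal/mol over 193 steps computed alike; eight of ten lie between -0.5 kcal/mol and +3.1 kcal/mol; this step lies over the upper end of that span. The class's median move, +1.0 kcal/mol, is smaller than the allowance, so it is the allowance that counts; what carries over to a next step computed alike is the barrier at B3LYP-D3(BJ)/def2-SVP plus the class's median, with an allowance of 2.1 kcal/mol, as an estimate of the barrier at ωB97M-V/def2-TZVP: it held in eight of ten or more of these steps. Left as it stands, this step's 31.1 kcal/mol at B3LYP-D3(BJ)/def2-SVP lies 4.1 kcal/mol from its barrier at ωB97M-V/def2-TZVP; once the median is added the distance is 3.1 kcal/mol (the sum: 32.1 kcal/mol): outside the allowance. This step is one of the 193 steps counted.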